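I start with what the forecaster could see. It saw two structures, the bonds that change, the level, the medium and the question asked. It saw no number of the calculation.

I read the same drawings. Partner A is `O=[C:9]=[CH:8]Br`, which bears C8 and C9, and partner B is `[O:2]=[CH:4]c1cc(F)cc(F)c1`, which bears O2 and C4. C8 carries the bromine. C4 carries the ring with its two fluorines. Two bonds form, C8-C4 and C9-O2. C8-C9 drops to a single bond, and C4-O2 drops to a single bond. The product is drawn with a four-membered ring that holds one oxygen and three carbons.

Now the forecaster's turn. The forecaster reasoned that a lone pair of O2 would attack C9 at low cost. It expected C9-O2 to be moderately formed at the saddle point. It expected C8-C4 to stay long there and only partly formed. The forecaster argued that the bromine on C8 should make C9 a better target for O2 and C8 a poorer nucleophile. It reasoned that the two fluorines should make C4 a better target and O2 a poorer donor. It judged that these effects would roughly balance. The barrier should then remain that of an uncatalysed thermal addition of this kind, counted from a complex of the two partners. It concluded that the transition state would be early because one bond would be far from formed and partner A only partly bent.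

Now I turn to the calculation. I commit to an order of work: energy, then geometry, then bond orders. I need the terms of the count before any energy: barriers are counted from the complex of the two partners; unless something else is named they are given in free energy (low modes after Grimme, 1 atm), in the gas phase, at ωB97M-V/def2-TZVP//B3LYP-D3(BJ)/def2-SVP.

Barrier first. I begin with a barrier in electronic energy above the separated molecules at B3LYP-D3(BJ)/def2-SVP in the gas phase that comes to 14.7 kcal/mol. The height I want is a barrier in free energy (low modes after Grimme, 1 atm) above the complex of the two partners at ωB97M-V/def2-TZVP//B3LYP-D3(BJ)/def2-SVP in the gas phase that comes to 27.6 kcal/mol. The blind forecast of 30.0 kcal/mol for the barrier in free energy (low modes after Grimme, 1 atm) above the complex of the two partners at ωB97M-V/def2-TZVP//B3LYP-D3(BJ)/def2-SVP in the gas phase was 2.4 kcal/mol too high.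

What does the saddle point cost each partner? The electronic distortion energy of partner B at B3LYP-D3(BJ)/def2-SVP in the gas phase, 6.0 kcal/mol, is smaller than that of partner A, 20.7 kcal/mol. Opposite those costs stands an electronic interaction energy of -11.9 kcal/mol between the two distorted partners at the transition state at B3LYP-D3(BJ)/def2-SVP in the gas phase. Next I set the two orbital pairings side by side. The gap from the HOMO of partner B to the LUMO of partner A at B3LYP-D3(BJ)/def2-SVP, 5.1 eV, is larger than the gap from the HOMO of partner A to the LUMO of partner B at B3LYP-D3(BJ)/def2-SVP, 4.2 eV.

Now the geometry at the saddle point. The optimised structure has a single imaginary frequency of 375i cm-1. I go to the new carbon-carbon bond. The calculation has C8-C4 measuring 2.43 Å at the transition state. The forecast of 2.50 Å for C8-C4 was 0.07 Å too long, which counts as a hit. The new bond to oxygen shows C9-O2 measuring 1.72 Å. For this distance, the forecast of 1.90 Å for C9-O2 was 0.18 Å too long.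

Now the motion across the saddle. Of the stretching of the two forming bonds in the imaginary mode, C9-O2 makes up 86%. I follow the path to the other end. There I find C8-C4 measuring 1.56 Å at the product end of the path and C9-O2 measuring 1.37 Å. The energy of the whole step is a reaction energy in free energy (low modes after Grimme, 1 atm) between the minima at the two ends of the path at ωB97M-V/def2-TZVP//B3LYP-D3(BJ)/def2-SVP in the gas phase that comes to -22.9 kcal/mol.

I need a yardstick before I judge the saddle point: bond orders are Wiberg bond orders in the IAO basis and charges are IAO charges, at B3LYP-D3(BJ)/def2-SVP. Charge between the partners comes next. Partner B has given up 0.04 e of charge at the transition state, and partner A has taken up 0.04 e of charge at the transition state. The two drawn double bonds carry a bond order of 1.37 for C8-C9 at the transition state and a bond order of 1.35 for C4-O2. The two forming bonds carry a bond order of 0.23 for C8-C4 and a bond order of 0.49 for C9-O2. C8-C4 has covered 23% of the way to its product bond order. C9-O2 has covered 47% of the way to its product bond order. On average the two forming bonds stand at 35% of their change in bond order.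

Where does that leave the saddle point on the path? The blind forecast that the transition state would be early holds: the transition state is early.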